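`C1C(c2c(ccc(S(=O)(N(CC(C)C)c3ccc(CC)cc3)=O)c2)O[C@H]1[C@H:3]([CH:4]1[CH2:1][CH2:5][O:2][CH2:6][CH2:7]1)C)=O`

I start with what sits beside the ring. C3 is bonded to C4. C3 carries a methyl group and a carbon of the chromanone unit. That bicyclic unit holds a ketone and a ring oxygen, and its benzene ring bears a sulfonamide. The sulfonamide nitrogen carries an ethylphenyl group and an isobutyl group. Here is the whole molecule: `C1C(c2c(ccc(S(=O)(N(CC(C)C)c3ccc(CC)cc3)=O)c2)O[C@H]1[C@H:3]([CH:4]1[CH2:1][CH2:5][O:2][CH2:6][CH2:7]1)C)=O`

I read the moving part as C7-C6-O2-C5-C1-C4. C7 bonds back to C4, and the loop is a saturated ether ring. What happens here is a tetrahydropyran ring moving out of its chair. O2 sits opposite C4. C1 and C7 flank C4, and C5 and C6 flank O2. Apart from C3, only hydrogens hang on the ring. C3 on C4 is equatorial in the starting chair. Both geometries and energies rest on OrbMol v2 (a neural network potential).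

The forecaster saw a saturated ether ring with one substituent and treated the motion as the parent ring's inversion route, lightly perturbed. Leaving the chair meant eclipsing several ring bonds, and the forecaster judged that the carbon-oxygen bonds cost less torsion than carbon-carbon bonds, which made the climb somewhat cheaper than in cyclohexane, although torsions around C4 still cost energy. The twist form kept partial eclipsing and some cross-ring contact, and the forecaster placed it well above the chair. The branched group on C4 could keep pointing outward there and avoid serious axial contact. Rotation about C3-C4 was constrained by the methyl and the chromanone unit, and the forecaster thought that shifting gauche contacts with C1 and C7 added a little to both quantities. Attraction between the distorted ring and the fused bicyclic group was thought to give a little back, and the distant sulfonamide and aryl parts were counted as spectators.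

Now I open the calculation and follow the ring atoms first. From the chair the ring passes to a twist-boat. The total pucker of the ring goes from 0.58 Å in the chair to 0.61 Å at the saddle point and to 0.79 Å in the twist-boat. Next I turn to the energies. Barriers start from the first minimum, in gas-phase electronic energy. The ring meets a climb of 10.4 kcal/mol to the saddle point. One starting conformer lies behind the barrier. On the barrier the forecaster offered 10.6 kcal/mol, which is 0.2 kcal/mol too high. I move on to the end of the step. The step ends 5.7 kcal/mol above its start. The guess for end minus start, 5.9 kcal/mol, came out 0.2 kcal/mol too high. The twist-boat sits behind a return barrier of 4.7 kcal/mol. One word on where my numbers come from. The potential approximates ωB97M-V with def2-TZVPD. My whole account stops at this minimum. The step stops short of the inverted chair, which was not computed.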